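What could the forecaster see, and what was hidden? It had the two drawn structures, the list of bonds that change, and the conditions under which the numbers would be produced. It had no energy, no distance and no bond order from the calculation. The starting molecule is `[NH2:9]c1[nH:6]ccc1O`, a five-membered ring in which N6 carries H6 and the neighbouring ring carbon carries the amino nitrogen N9. The product is `[NH3+:9][c-]1[n:6]ccc1O`, where N9 is drawn with a positive formal charge and the ring carbon beside it with a negative one. The whole change is written `Oc1cc[nH:6]c1[NH2:9]>>Oc1cc[n:6][c-]1[NH3+:9]`. N6-H6 breaks. N9-H6 forms. The reacting atoms, namely N6, the ring carbon between the nitrogens, N9 and H6, make a ring of four atoms at the transition state.

What did the forecaster make of this? The forecaster reasoned that no second molecule could relay the proton, so that H6 would have to bridge N6 and N9 across the intervening carbon in a tight four-membered arrangement. It reasoned that the two nitrogens could not point their orbitals toward one another, and that the proton would be poorly bonded to either partner at the saddle point. From this it expected the transfer to be costly. The forecaster argued that a product with separated charges should lie high above the neutral reactant when nothing surrounds it. It inferred that such an energy-demanding transfer should put the transition state late on the path. On that reasoning the proton was expected to sit closer to N9 than to N6, with both distances stretched beyond ordinary bonds.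

What has to be known in order to test this? The geometry of the saddle point is the place to begin. The calculation gives N9-H6 at 1.29 Å and N6-H6 at 1.41 Å at the transition state. For reference, the calculation gives an N6-H6 distance of 1.01 Å at the reactant end of the path, and it gives an N9-H6 distance of 1.03 Å at the product end of the path. As for the two distances at the saddle point, N9-H6 at the transition state, 1.29 Å, is shorter than N6-H6, 1.41 Å.

Distances alone leave open how much bonding has shifted. That question needs bond orders, and a word on what they mean: the bond orders are of Wiberg's kind, in the IAO basis and the charges are IAO charges, at B3LYP-D3(BJ)/def2-SVP. The saddle point shows N9-H6 with a bond order of 0.48 at the transition state and N6-H6 with a bond order of 0.39. How far along is each bond? By the calculation, N9-H6 stands at 56% of its change in bond order, and N6-H6 stands at 58% of its change in bond order. Averaged over the pair, the two forming and breaking bonds have made 57% of their change in bond order on average. The calculation also gives a synchronicity of 0.98 at the transition state, and the path runs in one stage.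

Does charge pile up on the migrating hydrogen? The calculation gives H6 with a charge of 0.28 e at the reactant end of the path. It then gives H6 with a charge of 0.29 e at the transition state.

How high is the saddle point, and counted from where? A convention must be fixed here: energies are given in electronic energy at ωB97M-V/def2-TZVP//B3LYP-D3(BJ)/def2-SVP in the gas phase, unless something else is named, and a barrier is counted from the minimum at the reactant end of the path. Does the answer hang on the functional chosen? According to the calculation, on this one geometry the barrier in electronic energy above the minimum at the reactant end of the path in the gas phase comes to 51.9 kcal/mol at B3LYP-D3(BJ)/def2-SVP, 53.3 kcal/mol at M06-2X/def2-TZVP and 53.2 kcal/mol at ωB97M-V/def2-TZVP. And where does the product lie? The calculation gives a reaction energy of 36.5 kcal/mol in electronic energy between the minima at the two ends of the path at ωB97M-V/def2-TZVP//B3LYP-D3(BJ)/def2-SVP in the gas phase.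

Now the guesses, one at a time. On the height: the blind forecast of 48.0 kcal/mol for the barrier in electronic energy above the minimum at the reactant end of the path at ωB97M-V/def2-TZVP//B3LYP-D3(BJ)/def2-SVP in the gas phase came out 5.2 kcal/mol too low. On the forming bond: the blind forecast of 1.25 Å for N9-H6 at the transition state came out 0.04 Å too short, which counts as a hit. On the breaking bond: the forecast of 1.35 Å for N6-H6 came out 0.06 Å too short, which counts as a hit. On where the saddle point lies along the path: the blind forecast that the transition state would be late does not hold: this is a central transition state.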